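Hydrogen alone sits on the reacting carbons in `[CH:5]#[N+:2][O-:6].[CH2:7]=[O:4]>>[CH:5]1=[N:2][O:6][CH2:7][O:4]1`: one hydrogen on C5, two on C7. As drawn, from left to right, this step is a 1,3-dipolar cycloaddition of a nitrile oxide to a carbonyl group. The nitrile oxide `[CH:5]#[N+:2][O-:6]` is a chain of C5, N2 and O6, with a triple bond between C5 and N2, a formal positive charge on N2 and a formal negative charge on O6. Formaldehyde `[CH2:7]=[O:4]` holds a double bond between C7 and O4. Two bonds form: C5-O4 joins the nitrile carbon to the carbonyl oxygen, and O6-C7 joins the oxide oxygen to the carbonyl carbon. C5-N2 drops to a double bond, and O4-C7 drops to a single bond. The product `[CH:5]1=[N:2][O:6][CH2:7][O:4]1` is a five-membered ring with no formal charges: C5 now bears O4, and C7 bears two oxygens, O4 and O6. Counted from the separated molecules: electronic energies, gas phase, geometries from B3LYP-D3(BJ)/def2-SVP throughout. This step's barrier reads 11.7 kcal/mol at B3LYP-D3(BJ)/def2-SVP and 12.8 kcal/mol at B3LYP-D3(BJ)/def2-TZVP, a move by +1.1 kcal/mol. In its class, 69 steps computed alike, the same change comes to +2.7 kcal/mol in the median and to between +1.6 kcal/mol and +3.6 kcal/mol in eight of ten: this step lies under the lower end of that span. For a next step of this class computed alike: add the class's median to the barrier at B3LYP-D3(BJ)/def2-SVP and allow for 1.1 kcal/mol: in eight of ten or more of these steps the sum lay that near the barrier at B3LYP-D3(BJ)/def2-TZVP. With nothing added this step's barriers at B3LYP-D3(BJ)/def2-SVP and at B3LYP-D3(BJ)/def2-TZVP lie 1.1 kcal/mol apart; with the median added the sum reads 14.4 kcal/mol and misses by 1.6 kcal/mol: outside the allowance; on this step the median added makes the miss larger, not smaller. This step is one of the 69 steps counted.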